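The groups next to the metal come first, and the whole step reads like this: `Fc1cc2c(-c3ccc4ccccc4n3)c[nH:2]c2[c:4]([I:1])c1.[Cu:6]<-1([N:5]2C(CCC2)=[O:3])<-[n]2ccc(C(C)(C)C)cc2-c2[n]1ccc(c2)C(C)(C)C>>[Cu:6]<-1([c:4]2cc(F)cc3c2[nH:2]cc3-c2ccc3ccccc3n2)([N:5]2C(=[O:3])CCC2)(<-[n]2ccc(cc2-c2cc(C(C)(C)C)cc[n]21)C(C)(C)C)[I:1]`. In the starting complex Cu6 carries di-tert-butylbipyridine and a deprotonated pyrrolidinone. The bipyridine grips copper through both ring nitrogens and carries a tert-butyl group on each pyridine ring, while the pyrrolidinone, a five-membered lactam, sits on Cu6 through its nitrogen N5. O3 is the carbonyl oxygen on the ring carbon next to N5. The other partner is an indole with a fluorine on its six-membered ring and a quinolinyl group on its five-membered ring. On the six-membered ring, C4 carries the iodine I1 and sits next to the ring-fusion carbon that holds the indole nitrogen, and that nitrogen carries the hydrogen H2. What happens here is the cleavage of an aryl-halogen bond at a neutral copper complex, an oxidative addition. In the drawing Cu6-C4 and Cu6-I1 form while C4-I1 breaks. The source of energies and coordinates is a neural network potential, OrbMol v2. The lactam and the bipyridine remain on the metal in the drawn product.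

The drawing leaves several things open. Do the two drawn molecules start apart or together? The two drawn molecules make up a single complex at the start, and at the start the aryl halide lies beside the complex and is not bound to Cu6, so the barrier holds its whole approach. What spin does the complex carry? The complex was computed as a singlet throughout. Does H2 stay near O3 along the way? The distance H2···O3 is 1.8 Å before the step, 1.9 Å in the transition state and 1.9 Å after the step. How far does the iodine part from C4? C4-I1 runs from 2.08 Å through 2.42 Å in the transition structure to 2.98 Å. How do the new contacts settle? Cu6-C4 is 2.04 Å in the transition state and 1.91 Å after the step, and Cu6-I1 is 2.53 Å at the saddle point and 2.48 Å after the step. What happens to the angles at copper and the lactam contact? The angle C4-Cu6-I1 is 63° at the saddle and 84° after the step, and the angle N5-Cu6-C4 runs from 98° in the transition state to 88° after the step. Cu6-N5 passes from 1.99 Å at the saddle point to 1.92 Å after the step.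

OrbMol v2 approximates ωB97M-V/def2-TZVPD; a small network taught at that level on like steps corrected the electronic energies. How tall is the climb, and where does it end? Numbers mean gas-phase electronic energy, counted from the starting form, unless noted. The path crosses a saddle point 30.1 kcal/mol above the start in electronic energy. The start is one located arrangement of the partners, in one conformer, which need not be the lowest. The step ends 27.2 kcal/mol above its start in electronic energy, leaving 2.9 kcal/mol in electronic energy for the reverse step. In one direction, forward or back, the barrier lies near the method's error. Beside that stands 28.9 kcal/mol as the free energy of activation at 298 K and one atmosphere (Grimme's treatment of low modes), and the free energy of the step at 298 K comes to 24.9 kcal/mol. Thermal terms come from the uncorrected potential. One nitrogen of the chelating ligand is held only loosely by copper once this step has ended.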